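`[CH3:3][OH:1].C[C:9](CC(F)(F)F)=[O:7]>>[CH2:3]=[O:1].C[C@@H:9](CC(F)(F)F)[OH:7]`

`[CH3:3][OH:1].CC(C)OC[C:9](C)=[O:7]>>[CH2:3]=[O:1].CC(C)OC[C@H:9](C)[OH:7]`

One class holds both reactions shown: taken from left to right as drawn, either one is an uncatalysed transfer of two hydrogens from an alcohol to a carbonyl group.

One group separates the two structures: on the methylene carbon bonded to C9, the trifluoromethyl member carries a trifluoromethyl group, and the isopropoxy member carries an isopropoxy group, attached through its oxygen. The left-hand side of each reaction holds methanol, with O1, C3, H3 and H1, and a ketone with C9 as its carbonyl carbon and O7 as its carbonyl oxygen. The right-hand side of each holds formaldehyde and a secondary alcohol, and the ketone's substituted methylene carbon passes unchanged into that alcohol. The account of the bonds is the same for both members. The right-hand side has two bonds that the left-hand side lacks, H3-C9 and H1-O7, and H3-C3 and O1-H1 are gone. C3-O1 rises to a double bond, and C9-O7 drops to a single bond. C9 is drawn as a stereocentre on the right-hand side. The changed group stands further off from these atoms, on both sides of both reactions: it is bonded to the methylene carbon, and that carbon lies between the group and C9.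

A difference of 1.0 kcal/mol or less is too close to call; above that, the lower reaction energy is the more negative or less positive one; gas phase and electronic energy are common to the four reaction energies; one definition serves both members: right-hand side less left-hand side, taken between the separate, relaxed molecules of the two sides; reactants and products keep the structures optimised at B3LYP-D3(BJ)/def2-SVP, at whichever level their energy is computed.

The trifluoromethyl member's reaction energy at M06-2X/def2-TZVP amounts to 6.7 kcal/mol, the isopropoxy member's to 5.5 kcal/mol; the difference comes to 1.2 kcal/mol, and the lower value belongs to the isopropoxy member.

For the reaction energy at ωB97M-V/def2-TZVP the calculation returns 6.8 kcal/mol for the trifluoromethyl member and 5.4 kcal/mol for the isopropoxy member: a difference of 1.4 kcal/mol, and the isopropoxy member lies lower.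

The isopropoxy member's reaction energy less the trifluoromethyl member's equals the energy of an exchange on paper, in which the isopropoxy member's reaction runs forwards and the trifluoromethyl member's backwards.

From M06-2X/def2-TZVP to ωB97M-V/def2-TZVP, +0.1 kcal/mol is the shift of the trifluoromethyl member's reaction energy and -0.1 kcal/mol that of the isopropoxy member's: the difference goes from -1.2 kcal/mol to -1.4 kcal/mol, a change of 0.2 kcal/mol.

Within the class (249 counted pairs from 225 reactions), the median shift of a reaction energy is 0.2 kcal/mol in size, the median change of a difference 0.2 kcal/mol; eight in ten differences change by 0.4 kcal/mol or less; 154 pairs can be ranked at M06-2X/def2-TZVP, and at ωB97M-V/def2-TZVP the ranking is unchanged in 150, reversed in none and lost, as too close, in 4; that count includes this pair.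

If the pair is a new one of this class, carry the difference at M06-2X/def2-TZVP over unchanged; eight times out of ten the difference at ωB97M-V/def2-TZVP lies within 0.4 kcal/mol of that; the lower member stays the lower in 150 of 154 pairs that can be ranked; for a single reaction energy the median shift, 0.2 kcal/mol, is not above the 0.2 kcal/mol by which a difference changes; the counts compare one setting with the other and give no verdict on either level.

Held against that rule, this pair's difference changes by 0.2 kcal/mol, within the rule's 0.4 kcal/mol; the isopropoxy member stays the lower member, at M06-2X/def2-TZVP and at ωB97M-V/def2-TZVP.

How often such an estimate holds was counted on some computed cases of the class; for further cases it may hold less often.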